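Study note on one step, the reaction as drawn: `C(C#CC#CCCCCCCC[CH:8]=[CH2:3])O.[N+:5](#[C:7]c1ccc(F)cc1)[O-:9]>>c1(F)ccc([C:7]2=[N:5][O:9][C@H:8]([CH2:3]2)CCCCCCCC#CC#CCO)cc1`.

The forecaster's first thought was that the chain bearing the diyne and the alcohol should lie too far from the reaction center to act as more than a simple alkyl group on C8. The forecaster saw the drawings, the changing bonds, the method and what was asked, but no number. In kind, the step is a cycloaddition of a nitrile oxide to a terminal alkene. In the drawing, C3-C7 and C8-O9 are the two new bonds. The new ring holds O9, N5, C7, C3 and C8, with the chain on C8 and the fluorophenyl group on C7.

The forecaster expected some contact between the chain and its partner in the bound pair, and it thought this might slightly raise the barrier counted from that pair. The forecaster reasoned that an unactivated alkene and an aryl nitrile oxide should react at moderate rates. It expected a small barrier from the separated partners. It argued that counting from the bound pair should add to that, because the contact holding the pair should be largely lost at the ordered transition state. The para fluorine was thought to have little effect. The forecaster concluded with a single figure for the barrier.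

For the geometry, the forecaster expected the carbon-carbon bond to be the further formed at the saddle point. It expected C3-C7 to be the shorter of the two forming distances. It expected C8-O9 to be longer because the oxygen end should be slower to bond and C8 should be the harder carbon to reach.

Now the calculation. The origin of the structures and energies is a neural network potential named OrbMol v2. The potential was fitted to ωB97M-V/def2-TZVPD. Geometries and energies both include a correction from a small network taught on like steps at the potential's target DFT level. Barriers count from the complex of the two partners, in gas-phase electronic energy. For this step the calculation reports a barrier that comes to 20.7 kcal/mol. The blind forecast of 13.0 kcal/mol for the barrier proved 7.7 kcal/mol too low. The other energy to note is a -45.1 kcal/mol reaction energy from one end of the path to the other. One arrangement and conformer of the partners was followed, and a lower one is not ruled out.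

Next, the bonds. GFN2-xTB provided the Wiberg bond orders and the charges. C3-C8 is drawn as a double bond in the substrate. The computation yields C3-C8 with a bond order of 1.69 at the transition state. C7-N5 is drawn as a triple bond and N5-O9 as a single bond in the fluorophenyl nitrile oxide. Beside these stand C7-N5 with a bond order of 2.09 and N5-O9 with a bond order of 1.34. The two new bonds come in with C3-C7 with a bond order of 0.26 and C8-O9 with a bond order of 0.17. As for charge, the substrate has given up electron density at the transition state, and the fluorophenyl nitrile oxide has taken up electron density at the transition state.

The closed ring has C3-C7 at 1.50 Å at the path's product end and C8-O9 at 1.45 Å at the product end of the path. Back to the carbon-carbon contact: the calculation puts C3-C7 at 2.16 Å at the saddle point. The guess of 2.24 Å for C3-C7 was 0.08 Å too long. On the oxygen side, the computed structure has C8-O9 of length 2.34 Å at the saddle point. The guess of 2.42 Å for C8-O9 lay 0.08 Å too long. The drawing leaves out a hydrogen bond from a hydroxyl hydrogen of the substrate to O9, present at the start and at the saddle point. A hydrogen bond that is not drawn joins a hydroxyl hydrogen to N5 at the end.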